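I start where the forecaster started. It saw the structures, the bonds that change, the level, the medium and what was asked. It saw no number of the calculation. I write the step down as drawn: `[F:2][C:6][F:7].CC[C:9]#[C:1]N(C)C(C)=O>>CC[C:9]1=[C:1](N(C)C(C)=O)[C@:6]1([F:2])[F:7]`.

The step drawn here, read from left to right, is an addition of a singlet carbene to an alkyne (a cyclopropene forms).

Partner A is `[F:2][C:6][F:7]`, which bears F2, C6 and F7, and partner B is `CC[C:9]#[C:1]N(C)C(C)=O`, which bears C1 and C9.

I read the atoms one by one. C6 carries F2 and F7 and nothing else. C9 carries the ethyl group. C1 carries the nitrogen. That nitrogen bears a methyl group and an acetyl group. C6-C9 forms and C6-C1 forms. Those are the two new bonds. C9-C1 is drawn triple in partner B and double in the product. The product holds a three-membered ring.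

That is all the drawing offers. Now the forecaster's reasoning. The forecaster reasoned that fluorine lone pairs should partly fill the empty orbital of the carbene and tame it. It reasoned that the nitrogen on C1 should push electron density along the triple bond. C9 would then be the electron-rich end. An electrophilic carbene should lean toward that end. The forecaster pictured C6-C9 as the shorter contact at the saddle point and C6-C1 as the longer one. The forecaster inferred that a strongly exothermic closure should put the transition state early. It concluded that the tamed carbene and the polarized triple bond should settle the height of the barrier.

Now I open the calculation. What stands between the partners and the ring? The calculation locates a saddle point with a single imaginary frequency of 396i cm-1. Along the path the bonds change in one stage.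

I take C6-C9 now. The optimised structure has C6-C9 measuring 2.44 Å at the transition state. The forecast of 2.20 Å for C6-C9 came out 0.24 Å too short.

I move to the other new bond. Here the saddle point has C6-C1 measuring 1.96 Å. The forecast of 2.60 Å for C6-C1 came out 0.64 Å too long.

I want the closed ring for scale. The ring has C6-C9 measuring 1.45 Å at the product end of the path and C6-C1 measuring 1.44 Å.

What moves in the imaginary mode? C6-C9 makes up 18% of the stretching of the two forming bonds in the imaginary mode. C6-C1 makes up 82% of the stretching of the two forming bonds in the imaginary mode.

Lengths leave one question open: how far have the bonds come? The bond orders are of Wiberg's kind, in the IAO basis and the charges are IAO charges. The two new bonds stand at C6-C9 with a bond order of 0.33 at the transition state and C6-C1 with a bond order of 0.39. The old multiple bond shows C9-C1 with a bond order of 2.31. C6 keeps both fluorines, with F2-C6 with a bond order of 1.04 and C6-F7 with a bond order of 1.04. C6-C9 has covered 29% of the way to its product bond order. C6-C1 has covered 37% of the way to its product bond order. The two forming bonds have made 33% of their change in bond order on average. On the position of the saddle point: the blind forecast that the transition state would be early holds: the saddle point is early.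

That leaves the energy. Energies are given in free energy (harmonic, 1 M) at B3LYP-D3(BJ)/def2-SVP in the gas phase, unless something else is named, and a barrier is counted from the complex of the two partners.

I begin with the partners. Partner A needs 1.0 kcal/mol of electronic energy to distort partner A into its transition-state shape at B3LYP-D3(BJ)/def2-SVP in the gas phase. Partner B needs 7.6 kcal/mol of electronic energy to distort partner B into its transition-state shape at B3LYP-D3(BJ)/def2-SVP in the gas phase. Between them stands an electronic interaction energy of -7.7 kcal/mol between the two distorted partners at the transition state at B3LYP-D3(BJ)/def2-SVP in the gas phase.

I look at the far end of the path. The step closes with a reaction energy of -49.5 kcal/mol in free energy (harmonic, 1 M) between the minima at the two ends of the path at B3LYP-D3(BJ)/def2-SVP in the gas phase.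

Now the height of the climb. I go through the levels one at a time. One level gives a 9.2 kcal/mol barrier in free energy (harmonic, 1 M) above the complex of the two partners at B3LYP-D3(BJ)/6-31G(d)//B3LYP-D3(BJ)/def2-SVP in the gas phase. Another gives an 11.9 kcal/mol barrier in free energy (harmonic, 1 M) above the complex of the two partners at M06-2X/6-31G(d)//B3LYP-D3(BJ)/def2-SVP in the gas phase. A third gives a 13.4 kcal/mol barrier in free energy (harmonic, 1 M) above the complex of the two partners at ωB97X-D/def2-TZVP//B3LYP-D3(BJ)/def2-SVP in the gas phase. Last stands a 9.6 kcal/mol barrier in free energy (harmonic, 1 M) above the complex of the two partners at B3LYP-D3(BJ)/def2-SVP in the gas phase. The blind forecast of 11.0 kcal/mol for the barrier in free energy (harmonic, 1 M) above the complex of the two partners at B3LYP-D3(BJ)/def2-SVP in the gas phase came out 1.4 kcal/mol too high, which counts as a hit.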